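Question: how high is the barrier of this step, and which numbers can rightly be quoted for it?

The step as drawn is `O=C(C(F)(F)F)[C:8]#[N+:9][S-:7].C1C[C:6](=[O:4])C1>>O=C(C(F)(F)F)[C:8]1=[N:9][S:7][O:4][C:6]12CCC2`. In `O=C([C:8]#[N+:9][S-:7])C(F)(F)F`, C8 bears a carbonyl group that carries a trifluoromethyl group. C8 is triply bonded to N9, which has a positive formal charge and is joined to S7, with a negative formal charge. The partner `[O:4]=[C:6]1CCC1` is a ketone with a four-membered ring. Its carbonyl carbon C6 is bonded to two methylene groups and double-bonded to O4. In the product `O=C([C:8]1=[N:9][S:7][O:4][C:6]12CCC2)C(F)(F)F`, C8-C6 forms and S7-O4 forms in the same step. C6-O4 drops to a single bond, N9 ends doubly bonded to C8, and C6 belongs to both rings.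

As drawn, from left to right, this step is a 1,3-dipolar cycloaddition of a nitrile sulfide to a carbonyl group.

This way round is one of two ways in which these two partners could add; calculation alone does not settle which way such partners take in an experiment.

How high does the saddle point stand? How does that number move from one kind of energy to the next? And from which zero is it counted?

The answer needs a convention: the setting, unless another is named: electronic energy, ωB97M-V/def2-TZVP//B3LYP-D3(BJ)/def2-SVP, the gas phase, with a barrier measured from the separated molecules. On that footing the step faces an 18.0 kcal/mol barrier in electronic energy above the separated molecules at ωB97M-V/def2-TZVP//B3LYP-D3(BJ)/def2-SVP in the gas phase. Zero-point energy is the next term to include, and with it the step has a 19.3 kcal/mol barrier in electronic energy with zero-point energy above the separated molecules at ωB97M-V/def2-TZVP//B3LYP-D3(BJ)/def2-SVP in the gas phase.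

The enthalpy of activation is the enthalpy of the transition state minus that of the starting point, where enthalpy is electronic energy plus zero-point energy, thermal energy and the pressure-volume term. For this step the climb comes to an 18.6 kcal/mol barrier in enthalpy above the separated molecules at ωB97M-V/def2-TZVP//B3LYP-D3(BJ)/def2-SVP in the gas phase.

Turning to free energy, the step has a 33.7 kcal/mol barrier in free energy (harmonic, 1 atm) above the separated molecules at ωB97M-V/def2-TZVP//B3LYP-D3(BJ)/def2-SVP in the gas phase. A separate treatment of the low modes brings a 33.3 kcal/mol barrier in free energy (low modes after Grimme, 1 atm) above the separated molecules at ωB97M-V/def2-TZVP//B3LYP-D3(BJ)/def2-SVP in the gas phase. A change of standard state alone brings a 31.8 kcal/mol barrier in free energy (harmonic, 1 M) above the separated molecules at ωB97M-V/def2-TZVP//B3LYP-D3(BJ)/def2-SVP in the gas phase. With both treatments in place, the step has a 31.4 kcal/mol barrier in free energy (low modes after Grimme, 1 M) above the separated molecules at ωB97M-V/def2-TZVP//B3LYP-D3(BJ)/def2-SVP in the gas phase.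

A second zero is available: the minimum that the two partners form at the reactant end of the path. From this minimum the saddle point has a 23.9 kcal/mol barrier in electronic energy above the complex of the two partners at ωB97M-V/def2-TZVP//B3LYP-D3(BJ)/def2-SVP in the gas phase. For the same zero, one free-energy entry is a 26.8 kcal/mol barrier in free energy (low modes after Grimme, 1 M) above the complex of the two partners at ωB97M-V/def2-TZVP//B3LYP-D3(BJ)/def2-SVP in the gas phase.

How far apart do the two zeros lie? Counted from the complex of the two partners the barrier in electronic energy at B3LYP-D3(BJ)/def2-SVP in the gas phase is 8.0 kcal/mol higher than counted from the separated molecules. One caution: in a basis of this size each partner borrows the other's basis functions once the two are close, which lowers the complex and the transition state by a few kcal/mol against the separated molecules (basis-set superposition).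

And where does the step lead? The path ends with a reaction energy that comes to -11.8 kcal/mol in electronic energy between the minima at the two ends of the path at B3LYP-D3(BJ)/def2-SVP in the gas phase. The step has a reaction energy that comes to -26.3 kcal/mol in electronic energy between the minima at the two ends of the path at ωB97M-V/def2-TZVP//B3LYP-D3(BJ)/def2-SVP in the gas phase.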